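Let's begin at the reactant end of the path, with what you can read off the drawing: `C[S:7]C.C1C[CH:3]([Cl:9])C1>>C[S+:7](C)[CH:3]1CCC1.[Cl-:9]`. The step drawn here, read from left to right, is a bimolecular alkylation of a sulfide by an alkyl halide to a sulfonium salt. Look at the left side of that arrow. You have the sulfide `C[S:7]C`, in which S7 carries two methyl groups, and the alkyl halide `[Cl:9][CH:3]1CCC1`. That second molecule contains a four-membered carbon ring. One ring carbon, C3, bears Cl9 and one hydrogen, and the other three ring carbons are methylene groups. Both molecules are neutral.

Now look at the right side. S7 is bonded to three carbons, the two methyl carbons and C3, and it has a formal positive charge. Cl9 stands alone as a chloride anion with a formal negative charge. The four-membered ring is there on both sides of the arrow. So you can count what has to happen: two bonds change, S7-C3 forms and C3-Cl9 breaks. Notice that C3 is the one atom that both of these bonds share. The bonds to the methyl groups and the bonds inside the ring stay as drawn. The drawing tells you nothing about the way between the two sides, and that way is what we follow next.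

You need two conventions to walk this path with me. The bond orders are of Wiberg's kind, in the IAO basis. Energies are given in electronic energy at B3LYP-D3(BJ)/ma-def2-SVP (with p functions on hydrogen) in a conductor-like polarizable continuum model of acetonitrile, unless something else is named, and a barrier is counted from the complex of the two partners; the geometries were optimised in that medium too.

Keep your eye on S7-C3 and C3-Cl9 from here on. 2% into the stretch of the path in which the bonds change, the electronic energy at B3LYP-D3(BJ)/ma-def2-SVP (with p functions on hydrogen) in a conductor-like polarizable continuum model of acetonitrile stands at 7.2 kcal/mol above the complex of the two partners; S7-C3 is 3.11 Å long (bond order 0.02), C3-Cl9 is 2.01 Å long (0.83).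

Where does the transition state lie? The transition state comes at 47% of the stretch of the path in which the bonds change. How far have the two bonds changed by then? The two forming and breaking bonds have made 48% of their change in bond order at the transition state, on average: by that measure (under 40% early, over 60% late) it is central; where it lies on the way, in per cent of the stretch, is another measure. Which of them has come further at that point? At the transition state, S7-C3 is less advanced than C3-Cl9. And how high is that point? The calculation gives a barrier in electronic energy above the complex of the two partners at B3LYP-D3(BJ)/ma-def2-SVP (with p functions on hydrogen) in a conductor-like polarizable continuum model of acetonitrile that comes to 20.2 kcal/mol. Beside it stands a barrier in electronic energy above the complex of the two partners at ωB97M-V/def2-TZVP//B3LYP-D3(BJ)/ma-def2-SVP (with p functions on hydrogen) in a conductor-like polarizable continuum model of acetonitrile that comes to 28.3 kcal/mol.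

Now look at S7-C3 and C3-Cl9 once more. 74% into the stretch of the path in which the bonds change, the electronic energy at B3LYP-D3(BJ)/ma-def2-SVP (with p functions on hydrogen) in a conductor-like polarizable continuum model of acetonitrile stands at 13.9 kcal/mol above the complex of the two partners; S7-C3 is 2.33 Å long (bond order 0.63), C3-Cl9 is 2.83 Å long (0.09). At 74% of that stretch the path is not yet at its end: the energy there lies 22.2 kcal/mol above the minimum at the product end of the path. The step as a whole carries a -8.3 kcal/mol reaction energy in electronic energy between the minima at the two ends of the path at B3LYP-D3(BJ)/ma-def2-SVP (with p functions on hydrogen) in a conductor-like polarizable continuum model of acetonitrile.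

Do the two bonds change together or one after the other? Along the path S7-C3 lags behind C3-Cl9.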